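The bonds to be made and broken can be read from the labelled reaction `Brc1ccc([CH2:4][OH:5])cc1.C1CC[C:3](=[O:2])C1>>Brc1ccc([CH:4]=[O:5])cc1.C1CC[CH:3]([OH:2])C1`. As drawn, from left to right, this step is an uncatalysed transfer of two hydrogens from an alcohol to a carbonyl group. Two bonds form, H4-C3 and H5-O2, and two bonds break, H4-C4 and O5-H5. C4-O5 rises to a double bond, and C3-O2 drops to a single bond. The alcohol, `[OH:5][CH2:4]c1ccc(Br)cc1`, is para-bromobenzyl alcohol: a benzene ring carries a bromine atom on one carbon and the side-chain carbon C4 on the carbon opposite. C4 bears the ring, O5, H4 and one further hydrogen without a label. O5 is bonded to C4 and H5 alone. The two hydrogens that move therefore stand on neighbouring atoms of one molecule. The carbonyl compound, `[O:2]=[C:3]1CCCC1`, is cyclopentanone, a five-membered ring made of carbon atoms alone. C3 is a member of that ring, bonded to two methylene carbons and doubly bonded to O2, and the other ring atoms are methylene carbons as well. Neither C3 nor O2 bears a hydrogen in this reactant, and the ring carries no substituent. Both reactants are neutral as drawn. Neither ring has a bond among those that change, and the bromine atom stays on its ring carbon. The products are para-bromobenzaldehyde, `[O:5]=[CH:4]c1ccc(Br)cc1`, in which C4 and O5 form the new aldehyde group, and cyclopentanol, `[OH:2][CH:3]1CCCC1`, in which C3 now bears the former H4 and O2 now bears the former H5. Both barriers are electronic energies in the gas phase, counted from the separated molecules, on geometries from B3LYP-D3(BJ)/def2-SVP. At B3LYP-D3(BJ)/def2-SVP this step's barrier is 19.5 kcal/mol, at B3LYP-D3(BJ)/def2-TZVP 24.5 kcal/mol: a move by +5.0 kcal/mol. The class's own record, 51 steps computed alike: a median move of +5.4 kcal/mol, eight of ten from +4.7 kcal/mol to +6.1 kcal/mol: this step lies inside that span. In eight of ten or more of these steps the class's median, added to the barrier at B3LYP-D3(BJ)/def2-SVP, gave the barrier at B3LYP-D3(BJ)/def2-TZVP to within 0.7 kcal/mol: on a next step of the class computed alike allow for that much. For this step too the sum came within the allowance: 24.9 kcal/mol, 0.4 kcal/mol from its barrier at B3LYP-D3(BJ)/def2-TZVP; without the median added the miss is 5.0 kcal/mol; this step is one of the 51 steps counted.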